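Question: for the step `FC(F)(F)c1cccc([N:9]=[N+:1]=[N-:3])c1.COC(=O)C[C:2]#[CH:4]>>COC(=O)C[c:2]1[n:3][n:1][n:9](-c2cccc(C(F)(F)F)c2)[cH:4]1`, how high is the barrier, how long are the two forming bonds at the transition state, and does that transition state lie early or late?

The forecaster could see the two structures, the bonds that change, the level and the medium. It could see no number of the calculation: no energy, no length, no charge. The step drawn here, read from left to right, is a 1,3-dipolar cycloaddition of an azide to an alkyne. Partner A is `[N-:3]=[N+:1]=[N:9]c1cccc(C(F)(F)F)c1`, which bears N1, N3 and N9, and partner B is `[CH:4]#[C:2]CC(=O)OC`, which bears C2 and C4. In partner A, N9 carries the aryl ring, and the trifluoromethyl group stands meta to it. N3 is the terminal nitrogen of the azide and N1 the central one. In partner B, C4 is the terminal alkyne carbon with its hydrogen, and C2 is the internal one, joined to a methylene that carries the ester group. Two bonds form: N9-C4 and N3-C2. The drawn product holds a new ring of five atoms.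

The forecaster reasoned that the trifluoromethyl group should withdraw electron density from the aryl ring and from the azide. It reasoned that this should lower the filled frontier orbital of partner A. It expected the ester group to exert only a mild inductive pull from one carbon away. The forecaster concluded that with neither partner strongly polarized the frontier gaps should stay fairly large. The forecaster inferred the height of the barrier from those gaps. The forecaster reasoned that C4 should carry the larger coefficient in the alkyne orbital and should be the less hindered carbon. It expected N9-C4 to be the shorter bond at the transition state and N3-C2 to be the longer one. The forecaster concluded that a strongly exothermic step with long forming bonds and a partly distorted triple bond should have an early transition state.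

Now the calculation. Energies are given in electronic energy at ωB97M-V/def2-TZVP//B3LYP-D3(BJ)/def2-SVP in the gas phase and a barrier is counted from the separated molecules, unless something else is named. The overall step comes with a reaction energy of -74.6 kcal/mol between the separate, relaxed molecules of the two sides, in electronic energy at ωB97M-V/def2-TZVP//B3LYP-D3(BJ)/def2-SVP in the gas phase. Between the frontier orbitals of the two molecules, the gap from the HOMO of partner B to the LUMO of partner A at B3LYP-D3(BJ)/def2-SVP, 5.8 eV, is smaller than the gap from the HOMO of partner A to the LUMO of partner B at B3LYP-D3(BJ)/def2-SVP, 6.8 eV.

Reaching the saddle point involves two kinds of term: the cost of bending each partner out of its relaxed shape, and the interaction of the two bent partners. The 18.9 kcal/mol of electronic energy to distort partner A, the 7.9 kcal/mol of electronic energy to distort partner B and the electronic interaction energy of -12.7 kcal/mol between them add up to the barrier of 14.1 kcal/mol in electronic energy above the separated molecules at B3LYP-D3(BJ)/def2-SVP in the gas phase.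

The medium enters as well. Going from the gas phase to the SMD (solvation model based on density) continuum model of acetonitrile at B3LYP-D3(BJ)/def2-SVP, in electronic energy, raises the barrier, counted from the separated molecules, by 1.3 kcal/mol. Going from the gas phase to the SMD (solvation model based on density) continuum model of toluene at B3LYP-D3(BJ)/def2-SVP, in electronic energy, moves the barrier, counted from the separated molecules, by 0.0 kcal/mol: the two values count as about the same.

The height itself comes last of the energies. Level after level on the same structures (the saddle point and the minima on both sides, from B3LYP-D3(BJ)/def2-SVP), the barrier in electronic energy above the separated molecules in the gas phase reads 14.1 kcal/mol at B3LYP-D3(BJ)/def2-SVP, 12.7 kcal/mol at B3LYP-D3(BJ)/6-31G(d), 14.1 kcal/mol at PBE0-D3(BJ)/def2-SVP, 16.7 kcal/mol at PBE0-D3(BJ)/def2-TZVP and 20.0 kcal/mol at ωB97M-V/def2-TZVP. The blind forecast of 24.0 kcal/mol for the barrier in electronic energy above the separated molecules at ωB97M-V/def2-TZVP//B3LYP-D3(BJ)/def2-SVP in the gas phase turned out 4.0 kcal/mol too high.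

Now the geometry, one forming bond at a time. Take N9-C4, the bond from the aryl-bearing nitrogen to the terminal alkyne carbon. The product has N9-C4 at 1.36 Å at the product end of the path, and the optimised saddle point has N9-C4 at 2.22 Å at the transition state. The forecast of 2.15 Å for N9-C4 turned out 0.07 Å too short, which counts as a hit.

Then comes N3-C2, the bond from the terminal nitrogen to the internal alkyne carbon. The product has N3-C2 at 1.37 Å at the product end of the path, and the saddle point has N3-C2 at 2.15 Å at the transition state. The forecast of 2.28 Å for N3-C2 turned out 0.13 Å too long, which counts as a hit. The guess that N9-C4 would be the shorter bond at the transition state did not hold, however: N3-C2 is the shorter one.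

The remaining question is the look of the transition state. Bond orders are Wiberg bond orders in the IAO basis and charges are IAO charges, at B3LYP-D3(BJ)/def2-SVP. The forming bonds show an N9-C4 bond order of 0.26 at the transition state and an N3-C2 bond order of 0.30. Within the azide and alkyne units, the saddle point has an N1-N3 bond order of 2.12 and a C4-C2 bond order of 2.53.

Charge comes next, by partner and by atom. Partner A has taken up 0.05 e of charge at the transition state, and partner B has given up 0.05 e of charge at the transition state. On the azide side, the path has a charge of -0.26 e on N9 at the reactant end of the path and a charge of -0.18 e on N9 at the transition state. On the alkyne side, it has a charge of -0.23 e on C4 at the reactant end of the path and a charge of -0.17 e on C4 at the transition state.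

The last measure is the share of the change in bond order reached at the saddle point. The path has a single stage. N9-C4 stands at 21% of its change in bond order at the transition state, and N3-C2 stands at 23% of its change in bond order. The two forming bonds have made 22% of their change in bond order on average. N3-C2 and N9-C4 are about equally far along at the transition state. On the position of the saddle point along the path, the blind forecast that the transition state would be early holds: the saddle point is early.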